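`N#Cc1ccc([CH:2]=[CH2:4])cc1.FC(F)(F)[C:6](=[O:9])[O:1][OH:3]>>N#Cc1ccc([C@H:2]2[CH2:4][O:3]2)cc1.FC(F)(F)[C:6]([OH:9])=[O:1]`

`c1ccc(C[CH:2]=[CH2:4])cc1.FC(F)(F)[C:6](=[O:9])[O:1][OH:3]>>c1ccc(C[C@H:2]2[CH2:4][O:3]2)cc1.FC(F)(F)[C:6]([OH:9])=[O:1]`

Each of the two reactions drawn here, read from left to right, is an epoxidation of an alkene by a peracid (the Prilezhaev reaction).

The single change between the two structures is the group on C2. In the 4-cyanophenyl member, C2 carries a phenyl ring directly, with a cyano group at the para position of that ring; in the benzyl member, C2 carries a methylene group, and that methylene carries an unsubstituted phenyl ring. Each alkene is terminal: C2 is double-bonded to C4, a methylene end. C2 takes on a new bond to oxygen in the reaction, and the varied group stands directly on this reacting atom. The oxidant in both members is a peracid with a trifluoromethyl group on its carbonyl carbon C6, which holds a double bond to O9 and a single bond to O1; O1 is joined to O3, and O3 bears H3. The bond changes are common to both members. O3 passes to the alkene: C4-O3 and C2-O3 form, and O3-O1 breaks. H3 passes from O3 to O9: O3-H3 breaks and H3-O9 forms. C4-C2 drops to a single bond, O1-C6 rises to a double bond, and C6-O9 drops to a single bond. Each member gives trifluoroacetic acid and an epoxide, a three-membered ring of two carbons and one oxygen, with the varied group still on its ring carbon.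

One set of geometries, from B3LYP-D3(BJ)/def2-SVP, serves both levels; the kind of energy and the medium stay the same throughout: electronic energy, in the gas phase; both members' barriers are counted from the separated molecules; at 1.0 kcal/mol or less a gap counts as too close to call. The 4-cyanophenyl member comes to a barrier of 8.1 kcal/mol at B3LYP-D3(BJ)/def2-SVP, the benzyl member to one of 4.9 kcal/mol; the benzyl member's is the lower by 3.2 kcal/mol. For the 4-cyanophenyl member the barrier at ωB97M-V/def2-TZVP is 19.5 kcal/mol, for the benzyl member it is 16.8 kcal/mol; between the two lies a gap of 2.7 kcal/mol, the benzyl member being the lower. Set against B3LYP-D3(BJ)/def2-SVP, ωB97M-V/def2-TZVP moves the 4-cyanophenyl member's barrier by +11.4 kcal/mol and the benzyl member's by +11.9 kcal/mol; the gap, the benzyl member's barrier less the 4-cyanophenyl member's, goes from -3.2 kcal/mol to -2.7 kcal/mol: a move of 0.5 kcal/mol. For the 474 pairs counted in this class, which 397 reactions make up, a gap moves by 0.7 kcal/mol in the median where a barrier moves by 11.5 kcal/mol (sizes alone), and by 1.3 kcal/mol or less in eight pairs of ten; 354 of the pairs have a gap that is called at B3LYP-D3(BJ)/def2-SVP: at ωB97M-V/def2-TZVP the order is kept in 334 of these, turned round in 2 and too close to call in 18; the class's count takes in this pair too. As for a further pair of this class, the gap at B3LYP-D3(BJ)/def2-SVP stands for the gap at ωB97M-V/def2-TZVP, give or take 1.3 kcal/mol in eight cases of ten; a single barrier is another matter: its median move, 11.5 kcal/mol, is at least twice the gap's, 0.7 kcal/mol; the 1.3 kcal/mol comes from the spread of the gaps' moves and says nothing of the error of either level. This pair's gap moves by 0.5 kcal/mol, within the allowance of 1.3 kcal/mol; the benzyl member has the lower barrier at B3LYP-D3(BJ)/def2-SVP and at ωB97M-V/def2-TZVP alike: the order holds.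

How often such an estimate holds was counted on some computed cases of the class; for further cases it may hold less often.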